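Look at the step as drawn, `CC(=O)O/[CH:2]=[CH:1]/[CH2:4][SiH:8](C)C>>CC(=O)O[C@H:2]([CH:1]=[CH2:4])[SiH:8](C)C`: the bond Si8-C2 has to form and the bond Si8-C4 has to break. The step drawn here, read from left to right, is a 1,3-silyl shift of an allylsilane. Now read what sits on the reacting atoms. Si8 carries two methyl groups and one hydrogen. C4 is a methylene end in the reactant, and C2 carries the acetate oxygen and one hydrogen. C1 is bonded to both of these carbons, so the silicon has to cross a chain of three carbons, from one end to the other. The double bond has to move too: C1-C2 drops to a single bond, and C4-C1 rises to a double bond. In the product, C2 holds the acetate oxygen, the silyl group, a vinyl group and hydrogen.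

So what do you ask of this step? Is there an intermediate on the way, or a single saddle point? Where is the silicon at that saddle point? Which bond has come further there? And how high is the climb?

Take the shape of the path: the path runs in one stage. How long are the two contacts to silicon at the saddle point? The optimised structure has lengths of 2.36 Å for Si8-C2 and 2.35 Å for Si8-C4 at the transition state. Set these beside the ends of the path, with Si8-C4 at 1.91 Å at the reactant end of the path and Si8-C2 at 1.94 Å at the product end of the path.

Lengths alone are one view, so turn to the bonding, where the bond orders are of Wiberg's kind, in the IAO basis and the charges are IAO charges, at B3LYP-D3(BJ)/def2-SVP. The transition state carries Si8-C2 with a bond order of 0.24 at the transition state and Si8-C4 with a bond order of 0.23. Which of the two has come further? At the transition state, Si8-C4 is further along than Si8-C2. Here Si8-C4 has made 75% of its change in bond order at the transition state, and Si8-C2 has made 27% of its change in bond order. And the carbon chain in between? You find C4-C1 with a bond order of 1.28 and C1-C2 with a bond order of 1.28.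

Where does this structure lie between reactant and product? The transition state is central, and the two forming and breaking bonds have made 51% of their change in bond order on average at the transition state. What happens to the charge on the migrating silicon? The calculation places 0.97 e on Si8 at the reactant end of the path and 1.06 e on Si8 at the transition state.

Now for the cost of the step. Here energies are given in free energy (harmonic, 1 atm) at ωB97M-V/def2-TZVP//B3LYP-D3(BJ)/def2-SVP in the gas phase, unless something else is named, and a barrier is counted from the reactant at its lowest located minimum. How high is the climb? The calculation gives a barrier of 54.4 kcal/mol in free energy (harmonic, 1 atm) above the reactant at its lowest located minimum at ωB97M-V/def2-TZVP//B3LYP-D3(BJ)/def2-SVP in the gas phase. And where does the step end? It closes with a reaction energy of 4.8 kcal/mol in free energy (harmonic, 1 atm) between the separate, relaxed molecules of the two sides at ωB97M-V/def2-TZVP//B3LYP-D3(BJ)/def2-SVP in the gas phase.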